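I start with `O=[CH:8][NH:4]N[CH:3]=[O:1]` as drawn. Two nitrogens are joined to each other. Each bears a hydrogen and a formyl group. N4 carries the formyl carbon C8. The other nitrogen carries C3, and C3 is double-bonded to O1. The product is `O=[CH:8][O:1][CH:3]1N[NH:4]1`. There C3 sits in a ring of three atoms with both nitrogens, and O1 links C3 to C8.

I list the bonds. N4-C3 forms and closes the small ring. C8-O1 forms. N4-C8 breaks. C3-O1 drops to a single bond. The reacting atoms N4, C8, O1 and C3 make a ring of four atoms at the transition state. So the formyl group moves from nitrogen to oxygen while nitrogen takes hold of carbon.

What would one expect from the drawing alone? The forecaster reasoned that the amide-type linkage at N4 would be given up and that the formate linkage gained should be worth no more. It reasoned that the three-membered ring would only add cost. The forecaster concluded that the product should lie high above the reactant, so the transition state was expected to be late. The barrier was expected to exceed that of ordinary acyl shifts. On the sequence, the forecaster argued that O1 could begin to bond to C8 while the formyl group would leave N4. It thought that N4 would become nucleophilic enough for C3 only once the formyl group would be shed. The forecaster concluded that the migration should come first and the ring closure afterward, as two stages of one path.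

Now I walk the path. I fix my conventions: what follows is electronic energy at B3LYP-D3(BJ)/def2-SVP in the gas phase wherever nothing else is named, with each barrier counted from the minimum at the reactant end of the path. And for the bonds, the bond orders are of Wiberg's kind, in the IAO basis.

I stop at a point on the reactant side and look at the two new contacts beside the old amide bond: 24% into the stretch of the path in which the bonds change, the electronic energy at B3LYP-D3(BJ)/def2-SVP in the gas phase stands at 51.9 kcal/mol above the minimum at the reactant end of the path; N4-C3 is 1.90 Å long (bond order 0.21), C8-O1 is 2.32 Å long (0.06), N4-C8 is 1.47 Å long (0.93).

Where is the top? In the calculation, the transition state comes at 53% of the stretch of the path in which the bonds change. I look at the same three bonds at the summit: 53% into the stretch of the path in which the bonds change, the electronic energy at B3LYP-D3(BJ)/def2-SVP in the gas phase stands at 73.6 kcal/mol above the minimum at the reactant end of the path; N4-C3 is 1.49 Å long (bond order 0.80), C8-O1 is 1.83 Å long (0.43), N4-C8 is 1.70 Å long (0.62). On its position, the blind forecast that the transition state would be late does not hold: judged by how far the bond changes have come, the transition state is central.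

How high is that? For the climb the calculation gives a barrier of 73.6 kcal/mol in electronic energy above the minimum at the reactant end of the path at B3LYP-D3(BJ)/def2-SVP in the gas phase. Beside it, on the same geometries, stands a barrier of 67.8 kcal/mol in electronic energy above the minimum at the reactant end of the path at ωB97M-V/def2-TZVP//B3LYP-D3(BJ)/def2-SVP in the gas phase. On the height, the blind forecast of 58.0 kcal/mol for the barrier in electronic energy above the minimum at the reactant end of the path at B3LYP-D3(BJ)/def2-SVP in the gas phase came out 15.6 kcal/mol too low.

Which of the new bonds moves when? I take the ring closure: N4-C3 reaches half of its change at 39% of the stretch of the path in which the bonds change. I take the bond from oxygen to the formyl carbon: C8-O1 reaches half of its change at 59% of that stretch. On the sequence, the blind forecast that C8-O1 would change before N4-C3 along the path does not hold: along the path C8-O1 lags behind N4-C3.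

Does the path pause anywhere? On its shape, the forecast that the path would run in two stages does not hold: the path has a single stage.

I finish at the product end and look at the small ring and the formate link: 100% into the stretch of the path in which the bonds change, the electronic energy at B3LYP-D3(BJ)/def2-SVP in the gas phase stands at 46.4 kcal/mol above the minimum at the reactant end of the path; N4-C3 is 1.42 Å long (bond order 0.99), C8-O1 is 1.38 Å long (0.96), N4-C8 is 2.57 Å long (0.03).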